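`FC[C:6]#[CH:4].Cl[B:8](Cl)[Cl:1]`

Three bonds are at stake here: C6-B8 and C4-Cl1 have to be made, B8-Cl1 has to be broken, and you read all three off this reaction: `FC[C:6]#[CH:4].Cl[B:8](Cl)[Cl:1]>>FC/[C:6](=[CH:4]/[Cl:1])[B:8](Cl)Cl`. As drawn, from left to right, this step is a haloboration of an alkyne, boron and the halogen adding to one side over four centres. What are the two molecules? One is a terminal alkyne, propargyl fluoride, and the other is boron trichloride, with three chlorines on B8, one of them Cl1. What sits at the reacting carbons? C4 carries a hydrogen beyond the triple bond, and C6 carries the fluoromethyl group. What is new in the product? You see C6-C4 drawn as a double bond, C6 bearing the dichloroboryl group beside the fluoromethyl group, and C4 bearing Cl1 and its hydrogen, with Cl1 on the same side of the double bond as boron. On geometries from B3LYP-D3(BJ)/def2-SVP throughout: electronic energies in the gas phase, with barriers from the separated molecules. This step's barrier is 19.1 kcal/mol at M06-2X/def2-TZVP and 17.0 kcal/mol at ωB97M-V/def2-TZVP: it moves by -2.1 kcal/mol. Among the 53 steps of its class computed alike the median move is -2.4 kcal/mol; between -3.1 kcal/mol and -1.9 kcal/mol lie eight of ten: this step lies inside that span. What carries over to a next step computed alike is the barrier at M06-2X/def2-TZVP plus the class's median, with an allowance of 0.7 kcal/mol, as an estimate of the barrier at ωB97M-V/def2-TZVP: eight of ten or more of the counted steps lay inside. With nothing added this step's barrier at M06-2X/def2-TZVP lies 2.1 kcal/mol from the one at ωB97M-V/def2-TZVP; the class's median brings it to 16.7 kcal/mol, which is 0.3 kcal/mol off: within the allowance. This step is one of the 53 steps counted.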